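What changes in this molecule as drawn, bond by bond, and what sits at the atoms involved?

Begin with the groups around the reacting atoms in the drawing: `CC[N+:6](=[CH2:3])[C-:2](C#N)[C:8](C(C)(C)C)=[O:4]>>CC[N:6]1[CH2:3][O:4][C:8](C(C)(C)C)=[C:2]1C#N`.

As drawn, from left to right, this step is a ring closure of an acyl azomethine ylide to a 4-oxazoline.

On the left stands one open-chain molecule, neutral overall, with two opposite formal charges on neighbouring atoms. The plus charge lies on N6, and an ethyl group sits there. The double bond N6-C3 ends in a methylene group, and this carbon, C3, is one of the two atoms that join. The minus charge lies on C2, which bears the cyano group. Next to C2 stands the carbonyl carbon C8, which bears a tert-butyl group. Its oxygen, O4, is the other atom that joins.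

On the right stands one neutral molecule with no formal charges and a five-membered ring of one nitrogen, one oxygen and three carbons. One bond is new on this side: C3-O4 forms, and that link closes the ring. No link between two atoms is gone. N6-C3 drops to a single bond, and the charge on N6 is gone. C8-O4 drops to a single bond as well. C2-C8 rises to a double bond, and the charge on C2 is gone. That double bond joins the carbon with the cyano group to the carbon with the tert-butyl group.

Geometries, harmonic frequencies and energies are all computed at B3LYP-D3(BJ)/def2-SVP in the gas phase; for both reaction energies the reactant side's energy is taken off the product side's: a difference between the reactant and the product, each at its lowest located minimum; throughout this class one molecule becomes another; free energies are for ideal gases at 298.15 K, each species at 1 atm; the entropy term of a correction is minus that temperature times the change of entropy, so a loss of entropy gives it a plus sign. This step has an electronic reaction energy of -4.6 kcal/mol; in free energy it stands at -3.5 kcal/mol: a correction of +1.1 kcal/mol. The number of molecules stays the same, so translation and nearly all rotation carry over: the entropy term alone comes to +0.5 kcal/mol; zero-point energy and thermal enthalpy make up the other +0.6 kcal/mol of the correction. Taking every class together, over 17,607 computed steps in which one molecule becomes another, none larger than 26 non-hydrogen atoms, the corrections centre on a median of +0.1 kcal/mol, with four in five between -1.6 kcal/mol and +3.1 kcal/mol; without a class to go by, the rule by the count of molecules gives the estimate: the electronic reaction energy itself, with a margin of 3.0 kcal/mol. The 55 steps counted for this class have their median correction at +1.3 kcal/mol, and four in five of the corrections lie between +0.8 kcal/mol and +1.8 kcal/mol; this step lies inside that range. To estimate the reaction energy in free energy of a further step of this class, add 1.3 kcal/mol to its electronic reaction energy and allow a margin of 0.5 kcal/mol, and at least four in five of the counted corrections lie that near the median; the two margins come from how far the corrections scatter; the error of the level itself is in neither. This step by the count of molecules: -4.6 kcal/mol unchanged, against -3.5 kcal/mol from the calculation, a gap of 1.1 kcal/mol, inside the count's margin of 3.0 kcal/mol. With the class's median instead, -4.6 kcal/mol plus 1.3 kcal/mol makes -3.3 kcal/mol, 0.2 kcal/mol away from the computed -3.5 kcal/mol, inside the class's margin of 0.5 kcal/mol; here the class's rule comes nearer.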